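The reactant side holds a single molecule, a formate ester whose ester oxygen is bound to a carbon that also carries a hydroxyl group and a hydroxymethyl group: `O[CH2:3][CH:6](O)[O:8][CH:7]=[O:2]>>[O+:2]#[C-:7].O[CH:6]=[O:8].O[CH3:3]`. The drawn products are carbon monoxide, formic acid and methanol. To reach them, C3-H7 forms, while C7-H7, C6-C3 and C7-O8 each break. In the computed path, where the path ends, the product molecules lie side by side in one complex.

Bond by bond, the Wiberg order (IAO basis, at B3LYP-D3(BJ)/def2-SVP) at the reactant end of the path, then at the transition state, then at the product end: C3-H7 0.00, 0.40, 0.95; C7-H7 0.89, 0.51, 0.00; C6-C3 0.97, 0.35, 0.00; C7-O8 1.06, 0.68, 0.03; C7-O2 1.87, 2.12, 2.53; C6-O8 0.87, 1.28, 1.75.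

C6-C3 is the carbon-carbon bond that joins the hydroxymethyl group to the carbon bearing the ester oxygen, and C7-O8 is the single bond from the formyl carbon to that ester oxygen; at the transition state C6-C3, which breaks, has gone through 65% of its change in bond order, the most among the bonds that form or break, and C7-O8, which breaks, through 37%, the least. C3-H7 is the bond that places the formyl hydrogen on the hydroxymethyl carbon, giving methanol. C3-H7 makes up 53% of the stretching of the four forming and breaking bonds in the transition state's imaginary mode (1409i cm-1): the largest share.

In e, and once more in the order reactant end of the path, transition state, product end, the named atoms bear these IAO charges, at B3LYP-D3(BJ)/def2-SVP: O2 -0.40, -0.28, -0.15; C7 0.41, 0.28, 0.18; H7 0.09, 0.14, 0.13; C3 -0.05, -0.25, -0.18; C6 0.26, 0.32, 0.41; O8 -0.37, -0.36, -0.48.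

C3 is the methylene carbon of the hydroxymethyl group, bound in the drawing to a hydroxyl oxygen and to C6; according to the calculation, the largest shift toward negative charge among the named atoms on the way to the transition state is C3's: 0.20 e. O2 is the carbonyl oxygen of the formyl group and ends as the oxygen of carbon monoxide; among the named atoms O2 has become more positive by 0.12 e on the way to the transition state, more than any other. The Wiberg orders of an atom's own changing bonds, summed at the reactant end of the path, then at the transition state, then at the product end: C3 (C3-H7 and C6-C3): 0.97, 0.75, 0.95, with its lowest value at the transition state.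

For this fragmentation of the formate ester into three molecules the calculation gives a barrier of 85.9 kcal/mol in electronic energy above the minimum at the reactant end of the path at ωB97M-V/def2-TZVP//B3LYP-D3(BJ)/def2-SVP in the gas phase.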